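`C[C:2](C)=[O+:3][O-:9].FC(F)(F)c1cccc(C[SH:1])c1`

Two methyl groups sit on C2 and a methylene group sits on S1: that is what you see at the reacting atoms in `C[C:2](C)=[O+:3][O-:9].FC(F)(F)c1cccc(C[SH:1])c1>>C[C:2](C)([O:3][OH:9])[S:1]Cc1cccc(C(F)(F)F)c1`. As drawn, from left to right, this step is an addition of the S-H bond of a single thiol molecule across a carbonyl oxide, computed in the gas phase.

What exactly is the molecule on the left? You are looking at `C[C:2](C)=[O+:3][O-:9]`, the carbonyl oxide. Its C2 is double-bonded to O3, O3 carries the formal plus charge, and O9, bonded to O3, carries the formal minus charge. And its partner? That is the thiol `FC(F)(F)c1cccc(C[SH:1])c1`. Here S1 holds H1 and the methylene carbon, and this methylene group is bonded to a benzene ring. On that ring you find a trifluoromethyl group, meta to the methylene group.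

Now turn to the right-hand side, where you find one molecule, `C[C:2](C)([O:3][OH:9])[S:1]Cc1cccc(C(F)(F)F)c1`. Count the neighbours of C2 there: you get four, each joined by a single bond, namely the two methyl carbons, O3 and S1. The sulfur S1 is now a sulfide sulfur, bonded to C2 and to the methylene carbon. O9 has become the end of a hydroperoxide group, and neither oxygen bears a formal charge.

Which bonds are new? C2-S1 forms, and O9-H1 forms. Which bond is gone? S1-H1 breaks, and H1 passes from S1 to O9. What happens at the old double bond? C2-O3 drops to a single bond.

The two levels differ in how the energy is computed, not in the structures: the geometries are those of B3LYP-D3(BJ)/def2-SVP; electronic energies in the gas phase are used throughout; a reaction energy is the difference between the separate, relaxed molecules of the two sides. From M06-2X/def2-TZVP to ωB97M-V/def2-TZVP this step's reaction energy goes from -44.6 kcal/mol to -43.7 kcal/mol: a shift of +0.9 kcal/mol. Over 92 counted steps of this class, the median shift is +0.9 kcal/mol and eight of ten fall between +0.7 kcal/mol and +1.2 kcal/mol; among those counted, this step lies inside that span. On a further step of the class, its reaction energy at M06-2X/def2-TZVP plus 0.9 kcal/mol stands for the one at ωB97M-V/def2-TZVP; 0.3 kcal/mol is the margin, as far as that span reaches from the median; the margin is on the shift between the two levels alone, not on how accurate either level is. Worked on this step, -44.6 kcal/mol plus 0.9 kcal/mol makes -43.7 kcal/mol: the value at ωB97M-V/def2-TZVP, to the tenth; the rule aside, 0.9 kcal/mol separates the value at M06-2X/def2-TZVP from the value at ωB97M-V/def2-TZVP.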